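`[H]/N=[CH:3]/[N:7](C)/[C:6](O)=[C:8](/C)O`

What happens in this step, bond by bond, and how high is its barrier?

Start with the ring of four reacting atoms at the saddle point, C3, N7, C6 and C8, and find them in the reaction as drawn: `[H]/N=[CH:3]/[N:7](C)/[C:6](O)=[C:8](/C)O>>[H]/N=[CH:3]/[C:8](C)(O)/[C:6](O)=[N:7]\C`. The bonds that change in this step: a carbon-carbon bond forms, a carbon-nitrogen bond breaks, a carbon-nitrogen single bond becomes a double bond and a carbon-carbon double bond becomes a single bond; the members of its class, steps that start from one molecule, drawn from two public data sets and recomputed here, share this pattern. The sorting looks at the changing bonds and at which of them share an atom, at nothing beyond in the molecule; the members hold up to 10 non-hydrogen atoms.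

Take the reactant atom by atom. C3 carries one hydrogen and a double bond to a nitrogen that bears a hydrogen of its own, and its remaining bond runs to N7. N7 is a tertiary nitrogen: it holds C3, C6 and a methyl group. C6 bears a hydroxyl group and stands in a double bond to C8. C8 bears a hydroxyl group and a methyl group. The molecule is an open chain, with N7 as the link between C3 and the pair C6 and C8, and C3 and C8 lie three bonds apart through N7 and C6.

Now the changes, all in the same step. The new bond C8-C3 forms and N7-C3 breaks, while C6-C8 drops to a single bond and N7-C6 rises to a double bond. In the product, C8 is a carbon with four substituents: methyl, hydroxyl, C3 and C6. N7 now bears its methyl group and a double bond to C6.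

One level throughout, B3LYP-D3(BJ)/def2-SVP, geometries and harmonic frequencies included; 298.15 K, an ideal gas at 1 atm; in this class one molecule passes through the saddle point; each barrier is taken from the minimum at the reactant end of the path. A free energy of activation holds more than the electronic barrier: the changes in zero-point energy and thermal enthalpy, and the entropy change times minus the temperature. In electronic energy the barrier is 77.4 kcal/mol, in free energy 74.2 kcal/mol: this step's correction comes to -3.2 kcal/mol. 194 steps of the class are counted: their median correction is -1.7 kcal/mol, and four of five run from -3.4 kcal/mol to -0.6 kcal/mol; this step's correction lies inside that range. The rule to carry over: electronic barrier less 1.7 kcal/mol gives the barrier in free energy, within 1.7 kcal/mol for at least four in five counted steps. On this step the rule predicts 75.7 kcal/mol, the calculation finds 74.2 kcal/mol, 1.5 kcal/mol away, inside the margin.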